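Two bonds have to break in `CC(C)(C)[C:5]1=[CH:9][C@H:7]2O[C@@H:3]1[CH:1]=[CH:2]2>>CC(C)(C)[C:5]#[CH:9].o1[cH:7][cH:2][cH:1][cH:3]1`: C7-C9 and C3-C5. No new bond joins atoms that were apart. The rest is a shift of order: C7-C2 rises to a double bond, C1-C3 rises to a double bond, C2-C1 drops to a single bond, and C5-C9 goes from a double to a triple bond. The oxygen bridge between C3 and C7 stays in place and ends up as the ring oxygen of the furan. C5 carries the tert-butyl group and C9 its hydrogen, and both atoms leave as the alkyne.

The step drawn here, read from left to right, is a retro-Diels-Alder loss of an alkyne from a 7-oxanorbornadiene to a furan.

A saddle point lies between the bridged reactant and the two products, and a chemist wants its height. How high is it? Does the figure move when zero-point energy, heat content and free energy come in? And from which point on the path is it counted?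

For a start, barriers are counted from the reactant at its lowest located minimum; unless something else is named they are given in electronic energy, in the gas phase, at ωB97M-V/def2-TZVP//B3LYP-D3(BJ)/def2-SVP. On that footing the calculation finds a barrier in electronic energy above the reactant at its lowest located minimum at ωB97M-V/def2-TZVP//B3LYP-D3(BJ)/def2-SVP in the gas phase that comes to 41.6 kcal/mol.

Bare electronic energy is the first way of quoting this saddle point. Zero-point energy comes in next, and the step then shows a barrier in electronic energy with zero-point energy above the reactant at its lowest located minimum at ωB97M-V/def2-TZVP//B3LYP-D3(BJ)/def2-SVP in the gas phase that comes to 38.9 kcal/mol. The enthalpy of activation is the difference in heat content between the saddle point and the reactant, the heat that must go in at constant pressure to reach the top. For this reactant the computed figure is a barrier in enthalpy above the reactant at its lowest located minimum at ωB97M-V/def2-TZVP//B3LYP-D3(BJ)/def2-SVP in the gas phase that comes to 39.5 kcal/mol. Free energy is the next kind to read, and the saddle point carries a barrier in free energy (harmonic, 1 atm) above the reactant at its lowest located minimum at ωB97M-V/def2-TZVP//B3LYP-D3(BJ)/def2-SVP in the gas phase that comes to 38.2 kcal/mol. With the low modes treated after Grimme, the same saddle point carries a barrier in free energy (low modes after Grimme, 1 atm) above the reactant at its lowest located minimum at ωB97M-V/def2-TZVP//B3LYP-D3(BJ)/def2-SVP in the gas phase that comes to 38.3 kcal/mol. The standard state comes at the end of this walk, and the saddle point shows a barrier in free energy (harmonic, 1 M) above the reactant at its lowest located minimum at ωB97M-V/def2-TZVP//B3LYP-D3(BJ)/def2-SVP in the gas phase that comes to 38.2 kcal/mol and a barrier in free energy (low modes after Grimme, 1 M) above the reactant at its lowest located minimum at ωB97M-V/def2-TZVP//B3LYP-D3(BJ)/def2-SVP in the gas phase that comes to 38.3 kcal/mol.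

Then the starting point. The reactant here is one molecule, so the count begins on that one molecule. The minimum at the reactant end of the path is a starting point of its own, and the calculation has a barrier in electronic energy above the minimum at the reactant end of the path at ωB97M-V/def2-TZVP//B3LYP-D3(BJ)/def2-SVP in the gas phase that comes to 41.6 kcal/mol.

Where does the step lead, once the furan and the alkyne have parted? The path has a reaction energy in electronic energy between the minima at the two ends of the path at B3LYP-D3(BJ)/def2-SVP in the gas phase that comes to 6.8 kcal/mol. It also has a reaction energy in electronic energy between the minima at the two ends of the path at ωB97M-V/def2-TZVP//B3LYP-D3(BJ)/def2-SVP in the gas phase that comes to 10.6 kcal/mol.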